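The fluoro member: `F[C:2]([CH:7]=[CH2:8])=[CH2:5].C[C:6]#[C:9]C#N>>C[C:6]1=[C:9](C#N)[CH2:5][C:2](F)=[CH:7][CH2:8]1`

The trimethylsilyl member: `C[Si](C)(C)[C:2]([CH:7]=[CH2:8])=[CH2:5].C[C:6]#[C:9]C#N>>C[Si](C)(C)[C:2]1=[CH:7][CH2:8][C:6](C)=[C:9](C#N)[CH2:5]1`

The two reactions drawn here belong to one class: read from left to right, each is a Diels-Alder reaction with an alkyne as the dienophile.

In both reactions the alkyne is the same molecule, `C[C:6]#[C:9]C#N`: its triple bond joins C6, which bears a methyl group, to C9, which bears a cyano group. The other partner in each reaction is a diene with the carbon sequence C5, C2, C7, C8, drawn with double bonds at C2-C5 and C8-C7. C5 and C8 are its methylene ends. Two bonds form in each reaction: C8-C6 forms between one methylene end and the methyl-bearing alkyne carbon, and C5-C9 forms between the other methylene end and the cyano-bearing alkyne carbon. No bond breaks as drawn. C2-C5 drops to a single bond, C8-C7 drops to a single bond, C7-C2 rises to a double bond, and C6-C9 drops to a double bond. The one group that is changed stands on C2: a fluorine atom in the fluoro member, a trimethylsilyl group attached through silicon in the trimethylsilyl member. C2 takes part in neither new bond; it is an inner diene carbon directly next to C5, which gains one. Each product is a six-membered carbon ring of C2, C7, C8, C6, C9 and C5, with the changed group on C2.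

Both levels use one set of geometries, optimised at B3LYP-D3(BJ)/def2-SVP; all barriers here are electronic energies in the gas phase; no lower barrier is named where the two lie within 1.0 kcal/mol; for either member a barrier is the height above the separated molecules.

At B3LYP-D3(BJ)/def2-SVP the barrier is 19.4 kcal/mol for the fluoro member and 15.2 kcal/mol for the trimethylsilyl member: the trimethylsilyl member has the lower barrier, by 4.2 kcal/mol.

At B3LYP-D3(BJ)/def2-TZVP the calculation gives 21.4 kcal/mol for the fluoro member and 17.4 kcal/mol for the trimethylsilyl member: the two lie 4.0 kcal/mol apart, and the trimethylsilyl member has the lower barrier.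

The barriers move by +2.0 kcal/mol for the fluoro member and by +2.2 kcal/mol for the trimethylsilyl member between B3LYP-D3(BJ)/def2-SVP and B3LYP-D3(BJ)/def2-TZVP; the gap between the two, counted as the trimethylsilyl member's barrier less the fluoro member's, changes from -4.2 kcal/mol to -4.0 kcal/mol, by 0.2 kcal/mol.

Over 215 counted pairs, made of 239 reactions of this class, barriers move by 2.5 kcal/mol in the median, gaps by 0.2 kcal/mol, each taken without its sign; in eight of ten pairs the gap moves by 0.5 kcal/mol at most; the order that is called at B3LYP-D3(BJ)/def2-SVP, in 138 pairs, stands at B3LYP-D3(BJ)/def2-TZVP in 124, is turned round in none and is too close to call in 14; this pair is among those counted.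

As for a further pair of this class, take the gap at B3LYP-D3(BJ)/def2-SVP as the estimate of the gap at B3LYP-D3(BJ)/def2-TZVP, usually to within 0.5 kcal/mol; a single barrier is another matter: its median move, 2.5 kcal/mol, is at least twice the gap's, 0.2 kcal/mol; the 0.5 kcal/mol comes from the spread of the gaps' moves and says nothing of the error of either level.

Here the gap moves by 0.2 kcal/mol, which is within the allowance of 0.5 kcal/mol; and the order stands: the lower barrier is the trimethylsilyl member's at B3LYP-D3(BJ)/def2-SVP and at B3LYP-D3(BJ)/def2-TZVP.

How often such an estimate holds was counted on some computed cases of the class; for further cases it may hold less often.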